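`COc1c(OC)c2c(cc1)[cH:1][c:8]([N:2]([C:5]([C:7]1=[N:6]O[C@H]3[C@@H](C=C[C@@H](Cl)[C@@]3(O)C1)O)=[O:3])[CH3:4])c(=O)o2`

Start at C5-N2, the bond you are going to turn, which joins the carbonyl carbon C5 to the nitrogen N2.

`COc1c(OC)c2c(cc1)[cH:1][c:8]([N:2]([C:5]([C:7]1=[N:6]O[C@H]3[C@@H](C=C[C@@H](Cl)[C@@]3(O)C1)O)=[O:3])[CH3:4])c(=O)o2`

What sort of step is this? The step is a rotation about the carbon-nitrogen bond in an N-aryl amide. You can read the neighbours straight off the drawing. N2 carries the methyl carbon C4 and C8, a ring carbon of a coumarin with two methoxy groups on its benzene ring. C5 carries O3 and C7, and C7 sits in a six-membered ring of carbons, a nitrogen and an oxygen, fused to a chlorinated cyclohexene. Where do the numbers come from? OrbMol v2 (a neural network potential) provided both geometries and energies.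

Working from the drawing alone, the forecaster took C5-N2 for an amide bond with partial double-bond character, whose turning would break the overlap between the nitrogen lone pair and the carbonyl. The forecaster placed C4 beside O3 at the start, with C8 opposite the oxygen and the coumarin plane twisted well out of the amide plane. The electron-poor coumarin, the forecaster reasoned, drew away some of the donation from nitrogen, while the electron-accepting oxime-ether carbon C7 made C5 hungrier for it, and these effects partly cancelled. Crowding among the substituents in the ground state seemed to cost some energy and to trim the barrier a little against a simple dialkyl amide. At the saddle the forecaster pictured N2 pyramidalizing, its lone pair turned out of line with the carbonyl and away from O3, while the two ring substituents slid past each other. With nothing around the molecule to steady its polar ground state, the forecaster settled on a barrier of ordinary amide size and an axis stretched towards a single bond.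

What did the calculation find? Gas-phase electronic energy is meant, measured from the starting minimum. The turn meets a 14.8 kcal/mol barrier. The barrier rests on one starting conformer. For the barrier the forecast stood at 15.5 kcal/mol, 0.7 kcal/mol too high. The potential was built to copy ωB97M-V in def2-TZVPD. The end lies at 0.6 kcal/mol against the start, which counts as level.

What has changed once the turn is over? The side of O3 is held by C4 in the first minimum and by C8 in the second minimum. The torsion angle O3-C5-N2-C4 is about 10° in the first minimum, 107° in the transition structure and about 170° in the second minimum, and the dihedral angle O3-C5-N2-C8 runs from about -175° through -97° in the transition structure to about -5°.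

What happens on the axis itself? C5-N2 is 1.36 Å in the first minimum, 1.42 Å in the transition structure and 1.36 Å in the second minimum. On the axis at the saddle point the forecaster named 1.45 Å, which is 0.03 Å too long.

And at nitrogen? The angle sum at N2 goes from 360° in the first minimum to about 355° in the transition state and to 360° in the second minimum. At the transition state both groups on N2 lean away from O3, one on each face of the carbonyl plane. That puts the lone pair on the side of O3, so the guess that it would point away from O3 does not hold for this saddle.

Does the motion stay on this bond alone? The group joined through C8-N2 turns as well, and the departure from flat about C8-N2 reads about 15° at the saddle, against about 65° in the first minimum and about 50° in the second minimum. A turn about C5-C7 comes with the motion, and the twist about C5-C7 (zero when flat) goes from about 45° in the first minimum to about 5° in the transition structure and to about 45° in the second minimum. C5-C7 stands at 1.50 Å in the transition state, against 1.51 Å in the first minimum and 1.51 Å in the second minimum. Just one of the two ways over the top was computed.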